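The question is how high the barrier of this step lies and what its transition state looks like. The forecaster could see the structures of the two molecules, the bonds that change, the level and the medium; it could see no number of the calculation, neither an energy nor a length.

As drawn, from left to right, this step is a 1,3-dipolar cycloaddition of an azide to an alkene. Partner A is `[N-:2]=[N+:9]=[N:8]c1ccc(C(F)(F)F)cc1`, which bears N2, N8 and N9, and partner B is `[CH2:4]=[CH:1]C(=O)NC`, which bears C1 and C4.

In partner A the chain of three nitrogen atoms runs from N8 through N9 to N2, and N8 carries the aryl ring with its trifluoromethyl group. In partner B, C1 carries the amide group and C4 is the methylene end of the double bond. The new bonds N8-C1 and N2-C4 form and close a ring of five atoms: N8, N9, N2, C4 and C1. As drawn, N8-N9 drops to a single bond, and C1-C4 drops to a single bond.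

The forecaster reasoned that the amide group would conjugate with the double bond of partner B and leave it poor in electrons. It reasoned that the main orbital interaction should then run from the filled orbital of partner A to the empty orbital of partner B. The forecaster argued that the filled orbital should have its largest lobe on N2 (a mistake, since in an azide that lobe lies on the substituted nitrogen, here N8), and that the empty orbital should be largest on C4. N2-C4 was thus expected to be the more advanced partial bond, and N8-C1 was expected to stay noticeably longer. The forecaster thought that the trifluoromethyl group would pull electron density out of partner A and should raise the barrier somewhat. The forecaster thought that the amide group would compensate in part by lowering the empty orbital of partner B. The forecaster judged the barrier from these two effects and counted it from the complex of the two partners. Both forming bonds should still be distant from their final lengths, and partner B should have begun to pyramidalize. The forecaster concluded that the transition state would be central.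

Now the calculation. It locates a transition state with a single imaginary frequency of 378i cm-1, and the path has a single stage.

The energy of that point is the next matter. Barriers are counted from the complex of the two partners; unless something else is named they are given in electronic energy, in the gas phase, at ωB97M-V/def2-TZVP//B3LYP-D3(BJ)/def2-SVP. Broken into the cost of bending each partner and the interaction between them, the 23.4 kcal/mol of electronic energy to distort partner A, the 8.4 kcal/mol of electronic energy to distort partner B and the electronic interaction energy of -21.6 kcal/mol between them add up to the barrier of 10.2 kcal/mol in electronic energy above the separated molecules at B3LYP-D3(BJ)/def2-SVP in the gas phase. The step itself has a barrier in electronic energy above the complex of the two partners at ωB97M-V/def2-TZVP//B3LYP-D3(BJ)/def2-SVP in the gas phase that comes to 22.6 kcal/mol. The blind forecast of 19.0 kcal/mol for the barrier in electronic energy above the complex of the two partners at ωB97M-V/def2-TZVP//B3LYP-D3(BJ)/def2-SVP in the gas phase was 3.6 kcal/mol too low. Seen from end to end, the step has a -26.2 kcal/mol reaction energy in electronic energy between the minima at the two ends of the path at ωB97M-V/def2-TZVP//B3LYP-D3(BJ)/def2-SVP in the gas phase.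

Geometry comes next. The optimised structure has N2-C4 measuring 2.05 Å at the transition state. The forecast of 2.15 Å for N2-C4 was 0.10 Å too long, which counts as a hit. For the other forming bond, the computed saddle point has N8-C1 measuring 2.19 Å. The forecast of 2.35 Å for N8-C1 was 0.16 Å too long. The new ring then has N8-C1 measuring 1.46 Å at the product end of the path and N2-C4 measuring 1.48 Å.

The remaining question is the look of the transition state. By bond order is meant the Wiberg bond order in the IAO basis, by charge the IAO charge, at B3LYP-D3(BJ)/def2-SVP. The two forming bonds show an N8-C1 bond order of 0.31 at the transition state and an N2-C4 bond order of 0.42. Among the bonds present in the partners, the calculation has an N8-N9 bond order of 1.38, a C1-C4 bond order of 1.49 and an N2-N9 bond order of 2.08. N8-C1 has made 32% of its change in bond order, and N2-C4 has made 42% of its change in bond order. The two forming bonds have made 37% of their change in bond order on average, and the structure has a synchronicity of 0.86 at the transition state. The blind forecast that the transition state would be central does not hold: the transition state is early.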